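`C=CC[N:5]=[N+:2]=[N-:6].CN(C)[CH:9]=[CH2:8]`

An allyl group sits on N5 of the azide `C=CC[N:5]=[N+:2]=[N-:6]`, and the terminal nitrogen N6 carries no substituent. A dimethylamino group sits on C9 of the alkene `CN(C)[CH:9]=[CH2:8]`, and C8 is an unsubstituted methylene end. The whole change as drawn is `C=CC[N:5]=[N+:2]=[N-:6].CN(C)[CH:9]=[CH2:8]>>C=CC[N:5]1[N:2]=[N:6][C@H:9](N(C)C)[CH2:8]1`.

As drawn, from left to right, this step is a 1,3-dipolar cycloaddition of an azide to an alkene.

Read the azide along its chain: N5 is doubly bonded to N2, and N2 is doubly bonded to N6, with the formal plus charge on N2 and the formal minus charge on N6. N2 has only its two nitrogen neighbours. The allyl group holds a carbon-carbon double bond of its own, joined to N5 through a methylene link, and that double bond is drawn unchanged in the product. The alkene partner has one double bond, C8-C9. C9 bears one hydrogen and the nitrogen of the dimethylamino group, while C8 bears two hydrogens.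

The labels show who meets whom. The nitrogen with the allyl group binds the unsubstituted carbon, so N5-C8 forms. The terminal nitrogen binds the carbon with the amino group, so N6-C9 forms. N5-N2 drops to a single bond, and C8-C9 drops to a single bond. N2-N6 is drawn as a double bond on both sides. At the saddle point the five reacting atoms form a ring.

The product `C=CC[N:5]1[CH2:8][C@@H:9](N(C)C)[N:6]=[N:2]1` has a closed ring through N5, N2, N6, C9 and C8, and it has lost both formal charges. N5 keeps the allyl group, and C9 is now a drawn stereocentre bearing the dimethylamino group and its hydrogen.

Both barriers are electronic energies in the gas phase, counted from the separated molecules, on geometries from B3LYP-D3(BJ)/def2-SVP.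

26.3 kcal/mol at M06-2X/def2-TZVP, 24.4 kcal/mol at ωB97M-V/def2-TZVP: this step's barrier moves by -1.9 kcal/mol between the two.

Its class, 443 steps computed alike, has a median of -2.4 kcal/mol for that change, with eight of ten from -2.7 kcal/mol to -1.9 kcal/mol: this step lies at the upper edge of that span.

In eight of ten or more of these steps the class's median, added to the barrier at M06-2X/def2-TZVP, gave the barrier at ωB97M-V/def2-TZVP to within 0.5 kcal/mol: on a next step of the class computed alike allow for that much.

Tried on this step: 23.9 kcal/mol expected, 24.4 kcal/mol found at ωB97M-V/def2-TZVP: off by 0.5 kcal/mol, inside the allowance.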